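Let us put the open chain on the board as it stands at the reactant end of the path, every bond still as drawn: `C/[CH:1]=[C:4](\N)[CH:9]=[C:5](O)O`. We read it from the left. A methyl group sits on C1, and C1 is doubly bonded to C4. C4 carries the amino group and is singly bonded to C9. C9 in turn is doubly bonded to C5, and C5 carries two hydroxyl groups. So we have a chain of four carbon atoms, C1, C4, C9 and C5, with two double bonds and a single bond between them.

Now the product, `C[C@@H:1]1[C:5](O)(O)[CH:9]=[C:4]1N`. The same four carbon atoms make up a ring of four. C5-C1 forms, and this is the one new bond in the whole step. Inside the ring the double bond now stands between C4 and C9. In the drawing, C4-C9 rises to a double bond. C5-C9 drops to a single bond. C4-C1 drops to a single bond too. C1 ends up bearing its methyl group, a hydrogen atom and two ring bonds, and C5 keeps both hydroxyl groups.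

What do we want to know as we walk along? How far apart are C1 and C5 where the bond changes set in, and what does the molecule cost in energy there? Where on the path does the transition state lie? How high is the top? And does the path pass through anything on the way, or is it one sweep?

Two conventions go on the corner of the board. For the energies, what follows is electronic energy at B3LYP-D3(BJ)/def2-SVP in the gas phase wherever nothing else is named, with each barrier counted from the minimum at the reactant end of the path. For the bonds, the bond orders are of Wiberg's kind, in the IAO basis.

We look at the two chain ends, C1 and C5, and ask where they stand at the start of the stretch: the calculation gives that at 1% of the stretch of the path in which the bonds change the electronic energy at B3LYP-D3(BJ)/def2-SVP in the gas phase is 29.6 kcal/mol above the minimum at the reactant end of the path, with C5-C1 at 2.56 Å (bond order 0.09).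

Next we keep our eyes on the same pair of atoms and move on to the middle of the stretch. There the calculation gives that at 50% of that stretch the energy is 41.3 kcal/mol, with C5-C1 at 2.13 Å (bond order 0.53).

Where is the new bond at its own midpoint? By the calculated bond orders, C5-C1 is half changed at 46% of the stretch of the path in which the bonds change. And the saddle point itself? In the calculation, the transition state lies at 44% of that stretch, and judged by how far the bond changes have come, the transition state is central.

As for the form of the whole profile, the path has a single stage.

That leaves the height of the top. For the ring closure the calculation gives a barrier of 41.8 kcal/mol in electronic energy above the minimum at the reactant end of the path at B3LYP-D3(BJ)/def2-SVP in the gas phase. On the same geometries, the second method gives a barrier of 41.7 kcal/mol in electronic energy above the minimum at the reactant end of the path at ωB97M-V/def2-TZVP//B3LYP-D3(BJ)/def2-SVP in the gas phase.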